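Let us begin with the bonds on the board: in `C[C:4](C)([C:3]#[CH:5])[O:2][S@@:9](=O)c1ccncc1>>C[C:4](C)=[C:3]=[CH:5][S:9](=O)(c1ccncc1)=[O:2]`, C5-S9 has to form and C4-O2 has to break. Look at what each of those atoms carries. C4 holds two methyl groups and is bonded to O2 and to the alkyne carbon C3, while C5 is the terminal alkyne carbon, with its hydrogen. S9 bears the pyridine ring and an oxygen drawn double, and it is bonded to O2. Other bonds have to change as well. C3-C4 rises to a double bond, and O2-S9 rises to a double bond. C5-C3 is drawn triple on the left and double on the right. The atoms C3, C4, O2, S9 and C5 make up a ring of five atoms at the transition state.

The step drawn here, read from left to right, is a [2,3] rearrangement of a propargyl sulfinate to an allenyl sulfone.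

So we have some questions to put on the board. How high does the saddle point of this step lie? Is that height one number, or does it move when we price the same structures by another method? And what does a surrounding medium do to it?

We need a convention for the height: the setting, unless another is named: electronic energy, ωB97M-V/def2-TZVP//B3LYP-D3(BJ)/def2-SVP, the gas phase, with a barrier measured from the reactant at its lowest located minimum. In that setting the calculation arrives at a barrier that comes to 30.4 kcal/mol in electronic energy above the reactant at its lowest located minimum at ωB97M-V/def2-TZVP//B3LYP-D3(BJ)/def2-SVP in the gas phase.

Let us keep the structures and swap only the method that prices them. With the saddle point and the minima on both sides kept as optimised at B3LYP-D3(BJ)/def2-SVP, the barrier in electronic energy above the reactant at its lowest located minimum in the gas phase comes to 29.7 kcal/mol at B3LYP-D3(BJ)/def2-SVP, 23.1 kcal/mol at B3LYP-D3(BJ)/def2-TZVP, 33.3 kcal/mol at ωB97X-D/6-311+G(d,p), 35.4 kcal/mol at ωB97X-D/def2-SVP and 30.4 kcal/mol at ωB97M-V/def2-TZVP.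

We can also read each of these against the level of the geometries themselves. Going from B3LYP-D3(BJ)/def2-SVP to B3LYP-D3(BJ)/def2-TZVP//B3LYP-D3(BJ)/def2-SVP, in electronic energy in the gas phase, lowers the barrier, counted from the reactant at its lowest located minimum, by 6.6 kcal/mol. With that same reference, going from B3LYP-D3(BJ)/def2-SVP to ωB97X-D/6-311+G(d,p)//B3LYP-D3(BJ)/def2-SVP, in electronic energy in the gas phase, raises the barrier, counted from the reactant at its lowest located minimum, by 3.6 kcal/mol. The third comparison starts from that reference too: going from B3LYP-D3(BJ)/def2-SVP to ωB97X-D/def2-SVP//B3LYP-D3(BJ)/def2-SVP, in electronic energy in the gas phase, raises the barrier, counted from the reactant at its lowest located minimum, by 5.7 kcal/mol.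

Our last question on the barrier concerns the medium. At B3LYP-D3(BJ)/def2-SVP, in electronic energy, a conductor-like polarizable continuum model of acetonitrile in place of the gas phase lowers the barrier, counted from the reactant at its lowest located minimum, by 1.7 kcal/mol. The second model of that solvent stands beside it: at B3LYP-D3(BJ)/def2-SVP, in electronic energy, the SMD (solvation model based on density) continuum model of acetonitrile in place of the gas phase lowers the barrier, counted from the reactant at its lowest located minimum, by 1.7 kcal/mol. Turning to the other solvent, at B3LYP-D3(BJ)/def2-SVP, in electronic energy, a conductor-like polarizable continuum model of toluene in place of the gas phase moves the barrier, counted from the reactant at its lowest located minimum, by 0.9 kcal/mol: the two values count as about the same. Its second model joins it on the board: at B3LYP-D3(BJ)/def2-SVP, in electronic energy, the SMD (solvation model based on density) continuum model of toluene in place of the gas phase moves the barrier, counted from the reactant at its lowest located minimum, by 0.9 kcal/mol: the two values count as about the same.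

Where does the step lead?

The step shows a reaction energy of -1.6 kcal/mol in electronic energy between the minima at the two ends of the path at B3LYP-D3(BJ)/def2-SVP in the gas phase.

The calculation finds a reaction energy of -13.0 kcal/mol in electronic energy between the minima at the two ends of the path at ωB97M-V/def2-TZVP//B3LYP-D3(BJ)/def2-SVP in the gas phase.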